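The forecaster in this case saw the structures of the two molecules, the bonds that change, the level and the medium. It saw no number of the calculation: no energy of any structure, no geometry of the saddle point, no bond order. The step as drawn is `C/[N:9]=[N+:8](\C)[N-:5]C(=O)C(F)(F)F.N#CC[C:4]#[CH:1]>>C[N:9]1[N:8](C)[N:5](C(=O)C(F)(F)F)[C:4](CC#N)=[CH:1]1`. As drawn, from left to right, this step is a 1,3-dipolar cycloaddition of an azimine to an alkyne. Partner A is `C/[N:9]=[N+:8](\C)[N-:5]C(=O)C(F)(F)F`, which bears N5, N8 and N9, and partner B is `[CH:1]#[C:4]CC#N`, which bears C1 and C4.

Read along partner A, N9 carries a methyl group and is joined by a double bond to N8. N8 carries the second methyl group and the formal positive charge. N5, joined to N8 by a single bond, carries the formal negative charge and the trifluoroacetyl group. In partner B the triple bond links the terminal carbon C1, which keeps its hydrogen, to C4, which bears the cyanomethyl group. On the product side N9 is bonded to C1 and N5 to C4, so N9-C1 and N5-C4 form and a ring of five atoms closes, with N8 between N9 and N5 and a double bond between C1 and C4. As drawn, N9-N8 drops to a single bond. The substituents stay where they stood: both methyl groups on their nitrogens, the trifluoroacetyl group on N5, the cyanomethyl group on C4.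

Three questions arise from these structures: how high the barrier is, how long the two forming bonds are at the saddle point, and where on the path that point lies.

The forecaster pictured partner A as a three-nitrogen dipole with its negative end at N5. It reasoned that the trifluoroacetyl group should spread that negative charge and temper the nucleophilicity of the dipole. Such a dipole would then start lower in energy, and the barrier would rise somewhat. The forecaster also judged azimines to be poorly stabilised as a class, which should keep the barrier from climbing. The cyanomethyl group was thought to have a weak effect through its methylene spacer. The forecaster inferred one figure for the barrier from these points.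

The forecaster expected N9-C1 to be the tighter contact at the saddle point. It reasoned that the larger lobe of the alkyne's acceptor orbital should lie on the unsubstituted end C1. It expected N5-C4 to stay longer, since two substituted centres would meet there and the acylated nitrogen should be a weaker nucleophile. The forecaster guessed a length for each. The forecaster concluded that an exothermic ring closure should give an early transition state.

The calculated figures now take these points in turn. For the energies, unless something else is named, an energy here is an electronic energy at ωB97M-V/def2-TZVP on geometries from B3LYP-D3(BJ)/def2-SVP in the gas phase, and a barrier is counted from the separated molecules. Now the height of the barrier. On the geometries optimised at B3LYP-D3(BJ)/def2-SVP, the saddle point's and those of the minima on both sides, the barrier in electronic energy above the separated molecules in the gas phase comes to 2.1 kcal/mol at B3LYP-D3(BJ)/def2-SVP, 9.1 kcal/mol at ωB97X-D/6-311+G(d,p), 5.3 kcal/mol at ωB97X-D/def2-SVP, 11.4 kcal/mol at ωB97X-D/def2-TZVP and 8.7 kcal/mol at ωB97M-V/def2-TZVP. The blind forecast of 17.0 kcal/mol for the barrier in electronic energy above the separated molecules at ωB97M-V/def2-TZVP//B3LYP-D3(BJ)/def2-SVP in the gas phase came out 8.3 kcal/mol too high. Across the whole step the calculation arrives at a reaction energy of -64.8 kcal/mol in electronic energy between the separate, relaxed molecules of the two sides at ωB97M-V/def2-TZVP//B3LYP-D3(BJ)/def2-SVP in the gas phase.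

Next comes the path itself. Along the path the bonds change in one stage. The saddle point carries a single imaginary frequency of 388i cm-1. N9-C1 makes up 52% of the stretching of the two forming bonds in the imaginary mode, and N5-C4 makes up 48% of the stretching of the two forming bonds in the imaginary mode. The optimised structure has N9-C1 measuring 2.06 Å at the transition state. The forecast of 2.15 Å for N9-C1 came out 0.09 Å too long, which counts as a hit. At the other end of the dipole the computed geometry has N5-C4 measuring 2.20 Å. The forecast of 2.35 Å for N5-C4 came out 0.15 Å too long, which counts as a hit. The finished ring has N9-C1 measuring 1.39 Å at the product end of the path and N5-C4 measuring 1.44 Å.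

Bond orders are Wiberg bond orders in the IAO basis and charges are IAO charges, at B3LYP-D3(BJ)/def2-SVP. How far, then, have the forming bonds come at the saddle point? The two contacts carry an N9-C1 bond order of 0.38 at the transition state and an N5-C4 bond order of 0.28. The bonds already present in the two molecules carry an N9-N8 bond order of 1.34, a C1-C4 bond order of 2.47 and an N8-N5 bond order of 1.22. N9-C1 has made 34% of its change in bond order, and N5-C4 has made 29% of its change in bond order. On average the two forming bonds stand at 31% of their change in bond order, with a synchronicity of 0.92 at the transition state. On the position of the saddle point along the path, the blind forecast that the transition state would be early holds: the saddle point is early.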